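How much does the barrier of this step depend on the level of theory?

Let us begin with the drawing and look at what sits on the reacting atoms. In `CC(C)[C:1]#[N+:5][O-:6]`, carbon C1 carries an isopropyl group and is triple-bonded to N5, and N5 carries O6, which bears the negative formal charge. In `CS[C:8]#[C:3]C`, the two alkyne carbons carry different groups: C8 is bonded to a sulfur that has a methyl group of its own, and C3 carries a plain methyl group.

The whole step is drawn as `CC(C)[C:1]#[N+:5][O-:6].CS[C:8]#[C:3]C>>CS[c:8]1[o:6][n:5][c:1](C(C)C)[c:3]1C`. As drawn, from left to right, this step is a 1,3-dipolar cycloaddition of a nitrile oxide to an alkyne. Two bonds form, C1-C3 and O6-C8. The drawn product has a ring of five atoms, running through O6, N5, C1, C3 and C8, and all three groups stay on their carbons.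

The saddle point and the minima on both sides were optimised at B3LYP-D3(BJ)/def2-SVP, and every other level here is a single point on those geometries. At the saddle point, the reacting atoms form a ring of five atoms. Two questions are open now. Which way does each of the other levels shift the barrier, and by how much? And how high is the barrier at each level?

For the energies, unless the sentence names something else, read every energy as electronic energy at B3LYP-D3(BJ)/def2-SVP in the gas phase and every barrier as measured from the separated molecules.

Take the shifts one at a time, beginning with the dispersion term. At B3LYP-D3(BJ)/def2-SVP, in electronic energy, the D3(BJ) dispersion term lowers the barrier, counted from the separated molecules, by 7.6 kcal/mol. The next level has another functional on the same basis set. From B3LYP-D3(BJ)/def2-SVP to ωB97X-D/def2-SVP//B3LYP-D3(BJ)/def2-SVP the barrier, counted from the separated molecules, rises by 4.9 kcal/mol; both barriers are in electronic energy in the gas phase. The last level keeps the functional of the geometry and has another basis set. From B3LYP-D3(BJ)/def2-SVP to B3LYP-D3(BJ)/def2-TZVP//B3LYP-D3(BJ)/def2-SVP the barrier, counted from the separated molecules, rises by 2.8 kcal/mol; both barriers are in electronic energy in the gas phase.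

Now the barriers themselves, in the same order, with the geometry's own level at the head. The step has a barrier that comes to 11.6 kcal/mol in electronic energy above the separated molecules at B3LYP-D3(BJ)/def2-SVP in the gas phase. Next comes a barrier that comes to 19.2 kcal/mol in electronic energy above the separated molecules at B3LYP/def2-SVP//B3LYP-D3(BJ)/def2-SVP in the gas phase. The third entry is a barrier that comes to 16.5 kcal/mol in electronic energy above the separated molecules at ωB97X-D/def2-SVP//B3LYP-D3(BJ)/def2-SVP in the gas phase. The last of the four is a barrier that comes to 14.4 kcal/mol in electronic energy above the separated molecules at B3LYP-D3(BJ)/def2-TZVP//B3LYP-D3(BJ)/def2-SVP in the gas phase.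

What about the two ends of the step, the separate reactants and the product? The calculation has a -78.6 kcal/mol reaction energy in electronic energy between the separate, relaxed molecules of the two sides at B3LYP-D3(BJ)/def2-SVP in the gas phase. Next comes a -70.6 kcal/mol reaction energy in electronic energy between the separate, relaxed molecules of the two sides at B3LYP/def2-SVP//B3LYP-D3(BJ)/def2-SVP in the gas phase. The third entry is a -83.9 kcal/mol reaction energy in electronic energy between the separate, relaxed molecules of the two sides at ωB97X-D/def2-SVP//B3LYP-D3(BJ)/def2-SVP in the gas phase. The last of the four is a -72.0 kcal/mol reaction energy in electronic energy between the separate, relaxed molecules of the two sides at B3LYP-D3(BJ)/def2-TZVP//B3LYP-D3(BJ)/def2-SVP in the gas phase.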